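What has to happen to the bonds in `C[O:5][C@@:4]1(CC2CCCC2)[N:9]=[N:2]1>>C[O:5][C:4]CC1CCCC1.[N:9]#[N:2]`, and how high is the barrier of this step?

The bonds that have to break are C4-N9 and C4-N2, and no new bond forms anywhere in the drawing. The step drawn here, read from left to right, is a loss of dinitrogen from a diazirine to a carbene.

Start with the reactant, `C[O:5][C@@:4]1(CC2CCCC2)[N:9]=[N:2]1`. Its three-membered ring holds C4, N9 and N2, and the two nitrogens are joined to each other by a double bond as drawn. Neither nitrogen carries anything outside the ring, so the ring's whole link to the rest of the molecule runs through C4. That carbon has four bonds, to N9, N2, O5 and the methylene carbon of a side chain, and it bears no hydrogen. O5 bears a methyl group, so a methoxy group stands on C4. The side chain is a cyclopentylmethyl group: one methylene links C4 to a saturated ring of five carbons. That five-membered ring, the methylene and the methyl group lie outside the bonds that change, and no hydrogen changes place. No atom on either side of the drawing carries a formal charge. One molecule goes in, two come out, and nothing else enters.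

With C4-N9 and C4-N2 broken, the three-membered ring is open and both nitrogens have left C4. N9-N2 rises to a triple bond, and that pair of atoms is dinitrogen, `N#N`. What remains is `C[O:5][C:4]CC1CCCC1`, and it is new at one atom: C4, the carbene centre, now bears two bonds, to O5 and to the methylene carbon.

Counted from the reactant at its lowest located minimum: electronic energies, gas phase, geometries from B3LYP-D3(BJ)/def2-SVP throughout. This step's barrier reads 28.1 kcal/mol at B3LYP-D3(BJ)/def2-SVP and 29.8 kcal/mol at ωB97M-V/def2-TZVP, a move by +1.7 kcal/mol. Among the 53 steps of its class computed alike the median move is +1.5 kcal/mol; between -0.2 kcal/mol and +2.6 kcal/mol lie eight of ten: this step lies inside that span. What to allow for on a next step of this class computed alike: 1.7 kcal/mol around the barrier at B3LYP-D3(BJ)/def2-SVP with the class's median added, as in eight of ten or more of these steps. This step's own sum, 29.6 kcal/mol, misses its barrier at ωB97M-V/def2-TZVP by 0.2 kcal/mol: within the allowance; taken as it is, the barrier at B3LYP-D3(BJ)/def2-SVP misses that at ωB97M-V/def2-TZVP by 1.7 kcal/mol; this step is one of the 53 steps counted.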